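Start with the drawing, and ask what sits on the atoms that are going to react: `C[C:4]([O:7][C@H:2](c1ccco1)[CH:5]=[CH2:3])=[CH2:1]`. C2 carries a 2-furyl group, and it is bonded to O7 and to C5. O7 leads on to C4, which bears a methyl group and the methylene end C1. C5 ends in the other methylene, C3. What happens to all this? Here is the step as drawn: `C[C:4]([O:7][C@H:2](c1ccco1)[CH:5]=[CH2:3])=[CH2:1]>>C[C:4](=[O:7])[CH2:1][CH2:3]/[CH:5]=[CH:2]/c1ccco1`. C1-C3 forms and O7-C2 breaks. C4-O7 rises to a double bond, C1-C4 drops to a single bond, C2-C5 rises to a double bond and C5-C3 drops to a single bond.

Now the second reactant: `[CH2:3]=[CH:5][C@@H:2]([O:7][C:4](=[CH2:1])C)c1ccc([N+](=O)[O-])cc1`. What has changed? One group: a 4-nitrophenyl group stands on C2 in place of the 2-furyl group. The change therefore sits directly on an atom that loses a bond.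

What might you make of that from the structures alone? The forecaster reasoned that O7-C2 would be further along in breaking than C1-C3 in forming. It expected C2 to take on a share of positive character. The forecaster thought the group on C2 would speak to the barrier through how well it supports that charge. The 2-furyl ring was expected to delocalize the charge effectively, with its ring oxygen feeding electron density toward C2. The forecaster judged the 4-nitrophenyl group a bad partner for that charge, since its nitro group would pull density out of the ring. The forecaster concluded that the 2-furyl member would have the lower barrier, and it judged the size of the gap too.

Here the level is ωB97M-V/def2-TZVP//B3LYP-D3(BJ)/def2-SVP in the gas phase, energies are told in electronic energy and a barrier is measured from the reactant at its lowest located minimum, save where something else is named. The blind forecast that the 2-furyl member would have the lower barrier holds: the barrier in electronic energy above the reactant at its lowest located minimum at ωB97M-V/def2-TZVP//B3LYP-D3(BJ)/def2-SVP in the gas phase for the 2-furyl member, 30.7 kcal/mol, is lower than that for the 4-nitrophenyl member, 33.8 kcal/mol. How wide is the gap between the two members? The blind forecast of 2.5 kcal/mol for the gap by which the 2-furyl member would lie below the other, both barriers taken in electronic energy above the reactant at its lowest located minimum at ωB97M-V/def2-TZVP//B3LYP-D3(BJ)/def2-SVP in the gas phase, came out 0.6 kcal/mol too small, which counts as a hit. In the calculation, going from the 2-furyl member to the other, the barrier in electronic energy above the reactant at its lowest located minimum at ωB97M-V/def2-TZVP//B3LYP-D3(BJ)/def2-SVP in the gas phase of the 4-nitrophenyl member lies 3.1 kcal/mol above that of the 2-furyl member.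

Now look at each transition state. In each member the reacting atoms form a ring of six atoms, in a boat shape. Which bonds do you ask about? The varied group stands on C2. O7-C2 is the bond leaving that atom, and C1-C3 is the bond on the other side of the ring. The charges are IAO charges and the bond orders are of Wiberg's kind, in the IAO basis, at B3LYP-D3(BJ)/def2-SVP. At the transition state of the 2-furyl member, O7-C2 is further along than C1-C3, and at the transition state of the 4-nitrophenyl member, C1-C3 is less advanced than O7-C2.

And how do the two members compare, bond by bond and atom by atom? The two members are about the same in the share of its change in bond order that C1-C3 has made, the share of its change in bond order that O7-C2 has made, the charge on C1, the charge on O7, the charge on C2 and the charge on C3, all at the transition state. Where on the path do the two saddle points stand? The transition state is early in both members.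

Where does the step end? The reaction energy in electronic energy between the reactant and the product, each at its lowest located minimum at ωB97M-V/def2-TZVP//B3LYP-D3(BJ)/def2-SVP in the gas phase for the 4-nitrophenyl member, -22.7 kcal/mol, is higher than that for the 2-furyl member, -25.0 kcal/mol.

Finally, set the two barriers side by side once more: the barrier in electronic energy above the reactant at its lowest located minimum at B3LYP-D3(BJ)/def2-SVP in the gas phase for the 2-furyl member, 21.7 kcal/mol, is lower than that for the 4-nitrophenyl member, 25.8 kcal/mol.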